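`C[N@@H+:9]([O-:1])[C:4]#N`

Three atoms make up the ring in which this rearrangement takes place: O1, N9 and C4. In the reactant `C[N@@H+:9]([O-:1])[C:4]#N` the nitrogen N9 carries a formal positive charge and four substituents: a methyl group, a hydrogen, the negatively charged oxygen O1 and the carbon C4 of the cyano group. O1 and C4 are both attached to N9 and have no bond to each other. In the product `C[NH:9][O:1][C:4]#N` the cyano carbon sits on oxygen, N9 keeps its methyl group and its hydrogen, and the formal charges are gone. The whole reaction is `C[N@@H+:9]([O-:1])[C:4]#N>>C[NH:9][O:1][C:4]#N`. Reading the two structures against each other leaves two changes. O1-C4 forms. N9-C4 breaks. The bond between N9 and O1 is drawn single on both sides and closes the ring of three reacting atoms at the transition state; the cyano group thus moves from one neighbour to the next.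

Several things are open. Does the migration pass through an intermediate? Where on the path does the transition state lie, and how high is it? Which of the two changing bonds has come further there?

Two conventions are needed to follow the path. For the bonds, by bond order is meant the Wiberg bond order in the IAO basis, by charge the IAO charge. For the energies, unless something else is named, an energy here is an electronic energy at B3LYP-D3(BJ)/def2-SVP in the gas phase, and a barrier is counted from the minimum at the reactant end of the path.

As to the overall course, the path runs in one stage. The place to begin is the reactant end of the stretch, where the distance between O1 and the cyano carbon is the quantity to look at: at 4% of the stretch of the path in which the bonds change the electronic energy at B3LYP-D3(BJ)/def2-SVP in the gas phase is 12.6 kcal/mol above the minimum at the reactant end of the path, with O1-C4 at 1.83 Å (bond order 0.26), N9-C4 at 1.39 Å (0.96).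

The next thing to look for is the top of the profile and the state of the two bonds there. In the calculation, the transition state lies at 26% of the stretch of the path in which the bonds change, and judged by how far the bond changes have come, the transition state is early. The geometry at that place shows both contacts of C4 within the three-membered ring: at 26% of the stretch of the path in which the bonds change the electronic energy at B3LYP-D3(BJ)/def2-SVP in the gas phase is 15.9 kcal/mol above the minimum at the reactant end of the path, with O1-C4 at 1.62 Å (bond order 0.51), N9-C4 at 1.44 Å (0.82). On the question of the two bonds, O1-C4 is further along than N9-C4 at the transition state. The optimised saddle point corresponds to a 15.9 kcal/mol barrier in electronic energy above the minimum at the reactant end of the path at B3LYP-D3(BJ)/def2-SVP in the gas phase. A single-point energy on the same geometries yields an 18.5 kcal/mol barrier in electronic energy above the minimum at the reactant end of the path at ωB97M-V/def2-TZVP//B3LYP-D3(BJ)/def2-SVP in the gas phase.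

Beyond the saddle point the progress of each bond can be located separately. For the forming bond, O1-C4 is half changed at 36% of the stretch of the path in which the bonds change. For the breaking bond, N9-C4 is half changed at 53% of that stretch.

What remains is the product end of the stretch, where the attention turns to the contact of C4 with nitrogen and to the energy relative to the starting minimum: at 97% of the stretch of the path in which the bonds change the electronic energy at B3LYP-D3(BJ)/def2-SVP in the gas phase is 18.1 kcal/mol below the minimum at the reactant end of the path, with O1-C4 at 1.31 Å (bond order 1.11), N9-C4 at 1.96 Å (0.07).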